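In `CC[C@H:1](C(C)C)[C:7](=O)[CH:9]=[N+:8]=[N-:2]>>CC[C@H:1](C(C)C)[CH:9]=[C:7]=O.[N:8]#[N:2]`, which bonds have to be made and broken, and what barrier does the step have?

Start with the bonds: C1-C9 forms, while C1-C7 and C9-N8 break. As drawn, from left to right, this step is a Wolff rearrangement. The reactant is a diazo ketone. C7 is its carbonyl carbon and is bonded to the oxygen, C1 and C9. C9 bears one hydrogen and the diazo unit, in which N8 carries the formal positive charge and the terminal N2 the formal negative charge. C1 is a stereocentre that bears one hydrogen, an ethyl group and an isopropyl group. This whole carbon substituent shifts from C7 to C9. The products are a ketene and dinitrogen. C7-C9 rises to a double bond, which leaves C9 bearing C1 and its hydrogen, and C7 bearing C9 and the oxygen. N8 and N2 depart as dinitrogen, and N8-N2 is its triple bond.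

Counted from the reactant at its lowest located minimum: electronic energies, gas phase, geometries from B3LYP-D3(BJ)/def2-SVP throughout. The barrier of this step: 41.9 kcal/mol at B3LYP-D3(BJ)/def2-SVP; 36.2 kcal/mol at B3LYP-D3(BJ)/def2-TZVP; the move, -5.7 kcal/mol. Of its class 107 steps are computed alike: for them that move has a median of -5.7 kcal/mol, and eight of ten lie between -6.2 kcal/mol and -4.9 kcal/mol: this step lies inside that span. The barrier at B3LYP-D3(BJ)/def2-TZVP of a next step computed alike is estimated by its barrier at B3LYP-D3(BJ)/def2-SVP with the class's median added, give or take 0.8 kcal/mol: it held in eight of ten or more of these steps. For this step the sum of 41.9 kcal/mol and the median is 36.2 kcal/mol; the barrier at B3LYP-D3(BJ)/def2-TZVP is 36.2 kcal/mol, 0.0 kcal/mol away, within the allowance; without the median the distance is 5.7 kcal/mol. The 107 steps counted include this step.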